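`FC(F)(F)[C:2]#[N+:3][O-:1].N#CC[N:7]=[CH2:9]`

A trifluoromethyl group sits on C2 of the nitrile oxide `FC(F)(F)[C:2]#[N+:3][O-:1]`, and a cyanomethyl group sits on N7 of the imine `N#CC[N:7]=[CH2:9]`. The reaction as drawn is `FC(F)(F)[C:2]#[N+:3][O-:1].N#CC[N:7]=[CH2:9]>>N#CC[N:7]1[C:2](C(F)(F)F)=[N:3][O:1][CH2:9]1`. As drawn, from left to right, this step is a 1,3-dipolar cycloaddition of a nitrile oxide to an imine. In the nitrile oxide, C2 carries a triple bond to N3, N3 bears a formal positive charge, and O1, joined to N3, bears a formal negative charge. The reacting ends of this molecule are C2 and O1, with N3 between them. In the imine, N7 and C9 share a double bond. C9 is a methylene end with two hydrogens and no other substituent, and N7 bears no hydrogen. The cyanomethyl group is a methylene unit that links N7 to a cyano group; the cyano carbon and nitrogen lie outside the reacting atoms, as do the three fluorines and the carbon that holds them. As drawn, C2 meets N7 and O1 meets C9. Two bonds form, C2-N7 and O1-C9. C2-N3 drops from a triple to a double bond, and N7-C9 drops to a single bond. The product `N#CC[N:7]1[CH2:9][O:1][N:3]=[C:2]1C(F)(F)F` has a new ring of five atoms, closed by the two new bonds, and it carries no formal charges. In it O1 bears C9, C2 bears N7 beside its trifluoromethyl group, and N7 carries three single bonds, the third to the cyanomethyl group. Gas phase, electronic energies, barriers from the separated molecules; the geometries come from B3LYP-D3(BJ)/def2-SVP. 6.5 kcal/mol at B3LYP-D3(BJ)/def2-SVP, 11.9 kcal/mol at ωB97M-V/def2-TZVP: this step's barrier moves by +5.4 kcal/mol between the two. Among the 50 steps of its class computed alike the median move is +4.3 kcal/mol; between +3.3 kcal/mol and +5.4 kcal/mol lie eight of ten: this step lies at the upper edge of that span. A next step of this class computed alike: its barrier at B3LYP-D3(BJ)/def2-SVP plus the class's median, give or take 1.1 kcal/mol, is what to expect at ωB97M-V/def2-TZVP: it held in eight of ten or more of these steps. For this step the sum is 10.8 kcal/mol and the barrier at ωB97M-V/def2-TZVP 11.9 kcal/mol: 1.1 kcal/mol apart, within the allowance; without the median added the miss is 5.4 kcal/mol; this step is itself among the 50 steps counted.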